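`C[S@@:9]([CH2:8][CH:3]=[CH2:6])=[N:7]C=O`

How does the allyl group get from sulfur to nitrogen in this molecule, and how high is the barrier on the way?

Start with what the drawing shows. S9 carries a methyl group and an allyl chain joined through C8, and it is double-bonded to N7. The chain runs from C8 through C3 to C6, with its double bond between C3 and C6. N7 bears a formyl group. The step as drawn is `C[S@@:9]([CH2:8][CH:3]=[CH2:6])=[N:7]C=O>>C[S:9][N:7](C=O)[CH2:6][CH:3]=[CH2:8]`. On the right, N7 holds C6 and the formyl group and stays bonded to S9, and S9 keeps its methyl group. The step drawn here, read from left to right, is a [2,3] rearrangement of an allyl sulfilimine to an N-allyl sulfenamide. C6-N7 forms and C8-S9 breaks. C6-C3 drops to a single bond, and C3-C8 rises to a double bond.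

Before any numbers, here is what a forecaster working from the structures alone expected. The forecaster reasoned that a sulfur-nitrogen bond with ylide character would give way to an ordinary single bond, so the step should release energy and the transition state should lie early. It reasoned that the sulfur-carbon bond to the allyl group would be long and weak, so C8-S9 should stretch ahead of the closing of C6-N7. The forecaster expected one transition state with no intermediate, so the path should run in one stage. The forecaster argued that the formyl group should cost N7 some nucleophilicity and push the barrier up, while the weak sulfur-carbon bond should hold it down.

Now to the calculation. For everything that comes next, energies are given in electronic energy at B3LYP-D3(BJ)/def2-SVP in the gas phase, unless something else is named, and a barrier is counted from the minimum at the reactant end of the path. Bond orders are Wiberg bond orders in the IAO basis and charges are IAO charges.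

On the climb, the atoms to watch are C6, N7, C8 and S9: at 24% of the stretch of the path in which the bonds change the electronic energy at B3LYP-D3(BJ)/def2-SVP in the gas phase is 14.8 kcal/mol above the minimum at the reactant end of the path, with C6-N7 at 2.54 Å (bond order 0.12), C8-S9 at 2.17 Å (0.62).

Where does the transition state lie? The transition state comes at 39% of the stretch of the path in which the bonds change. The blind forecast that the transition state would be early holds: the two forming and breaking bonds have made 33% of their change in bond order at the transition state, on average: by that measure (under 40% early, over 60% late) it is early; where it lies on the way, in per cent of the stretch, is another measure.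

Do the two bonds change in step, or one after the other? The blind forecast that C8-S9 would change before C6-N7 along the path holds: along the path C6-N7 lags behind C8-S9. C8-S9 is half changed at 43% of the stretch of the path in which the bonds change, and C6-N7 is half changed at 63% of that stretch.

How many stages does the path have? The blind forecast that the path would run in one stage holds: the path has a single stage.

Stay with C6-N7 and C8-S9: at 51% of the stretch of the path in which the bonds change the electronic energy at B3LYP-D3(BJ)/def2-SVP in the gas phase is 15.0 kcal/mol above the minimum at the reactant end of the path, with C6-N7 at 2.23 Å (bond order 0.33), C8-S9 at 2.47 Å (0.35). At 51% of that stretch the path is not yet at its end: the energy there lies 40.8 kcal/mol above the minimum at the product end of the path. The step as a whole has a reaction energy of -25.8 kcal/mol in electronic energy between the minima at the two ends of the path at B3LYP-D3(BJ)/def2-SVP in the gas phase.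

How high is the barrier? The calculation gives a 25.7 kcal/mol barrier in electronic energy above the minimum at the reactant end of the path at ωB97M-V/def2-TZVP//B3LYP-D3(BJ)/def2-SVP in the gas phase. On the path's own energies, it is a 16.0 kcal/mol barrier in electronic energy above the minimum at the reactant end of the path at B3LYP-D3(BJ)/def2-SVP in the gas phase. The blind forecast of 17.0 kcal/mol for the barrier in electronic energy above the minimum at the reactant end of the path at B3LYP-D3(BJ)/def2-SVP in the gas phase lies 1.0 kcal/mol over the calculated value and counts as a hit. The def2-SVP basis is too small for the bonds of oxidised sulfur. B3LYP-D3(BJ)/def2-SVP puts this step's reaction energy too low: on the same geometries ωB97M-V/def2-TZVP gives -19.1 kcal/mol.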